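What can be read off the drawings alone? The alkene `C/[CH:5]=[CH:2]\[CH3:3]` carries a methyl group on each of its two doubly bonded carbons, C5 and C2. One of these methyl groups is C3, and it bears the hydrogen H3. The second molecule, `[CH2:6]=[N:9]N`, has an unsubstituted methylene end, C6, doubly bonded to N9, and N9 bears an amino group. In the product `[CH2:3]=[CH:2][CH:5](C)[CH2:6][NH:9]N` the atoms are joined differently. C5-C6 forms and H3-N9 forms, while C3-H3 breaks. C2-C5 drops to a single bond, C3-C2 rises to a double bond, and C6-N9 drops to a single bond. Counting round C5, C6, N9, H3, C3 and C2 gives a ring of six reacting atoms.

What would one make of this without a calculation? The forecaster reasoned that all the changes would pass through one cyclic saddle point with no intermediate. It reasoned that the amino group on N9 would feed electron density into the carbon-nitrogen double bond, so that C6 should be a reluctant partner for a plain alkene. The barrier was therefore expected to be raised. The forecaster mistakenly thought the same donation should make N9 eager for H3 (in a hydrazone it chiefly enriches the carbon, C6), and on that premise expected that the hydrogen transfer would run ahead of the carbon-carbon bond. The forecaster judged that the overall energy change should be slight, so that the saddle point would sit in the middle of the path.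

Before any number can be weighed, its conventions have to be known: the level is B3LYP-D3(BJ)/def2-SVP in the gas phase and the energies are given in electronic energy, unless something else is named; a barrier is counted from the complex of the two partners. For the bonds, the bond orders are of Wiberg's kind, in the IAO basis and the charges are IAO charges.

Where do the three bonds that are made or broken stand in the first part of the stretch? The calculation gives a point to look at: 24% into the stretch of the path in which the bonds change, the electronic energy at B3LYP-D3(BJ)/def2-SVP in the gas phase stands at 20.7 kcal/mol above the complex of the two partners; C5-C6 is 2.34 Å long (bond order 0.12), H3-N9 is 1.77 Å long (0.10), C3-H3 is 1.13 Å long (0.82).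

How high is the top? The calculation gives a 35.2 kcal/mol barrier in electronic energy above the complex of the two partners at B3LYP-D3(BJ)/def2-SVP in the gas phase. A second functional on the same geometry gives a 40.2 kcal/mol barrier in electronic energy above the complex of the two partners at ωB97M-V/def2-TZVP//B3LYP-D3(BJ)/def2-SVP in the gas phase. On the height: the blind forecast of 38.0 kcal/mol for the barrier in electronic energy above the complex of the two partners at B3LYP-D3(BJ)/def2-SVP in the gas phase came out 2.8 kcal/mol too high.

Where on the path does this top lie? According to the calculation, the transition state comes at 50% of the stretch of the path in which the bonds change. On the position: the blind forecast that the transition state would be central holds: judged by how far the bond changes have come, the transition state is central.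

What has to be known next is where H3 sits beyond the top, and what separates C5 from C6 there. The calculation gives this point: 75% into the stretch of the path in which the bonds change, the electronic energy at B3LYP-D3(BJ)/def2-SVP in the gas phase stands at 20.9 kcal/mol above the complex of the two partners; C5-C6 is 1.96 Å long (bond order 0.73), H3-N9 is 1.05 Å long (0.81), C3-H3 is 1.84 Å long (0.08).

Does the path show any resting place between its two ends? On its shape: the blind forecast that the path would run in one stage holds: the path runs in one stage.

The last question is which of the bonds moves before the other. For the hydrogen's old bond the calculation says that C3-H3 is half changed at 48% of the stretch of the path in which the bonds change. For the carbon-carbon bond, C5-C6 is half changed at 53% of that stretch. On the sequence: the blind forecast that C3-H3 would change before C5-C6 along the path has the numbers leaning in its favour: they put C3-H3 ahead, though not by enough on every measure for a firm call.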